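The reactant `[H]/[N:2]=[CH:3]/[O:7][C:1](C)([CH3:9])C#N` joins two fragments through the oxygen O7. On one side stands the carbon C1, which bears a cyano group and two methyl groups; one of these methyl carbons is C9, and it carries the hydrogen H9. On the other side stands the carbon C3, which carries one hydrogen and is doubly bonded to the nitrogen N2, itself bearing one hydrogen. The atoms N2, C3, O7, C1, C9 and H9 can be traced as a chain through the drawn structure, and the reacting atoms form a ring of six atoms at the transition state. The products are `[CH2:9]=[C:1](C)C#N` and `[NH2:2][CH:3]=[O:7]`. To reach them, N2-H9 forms, C9-H9 breaks and C1-O7 breaks. In the drawn structures C1-C9 rises to a double bond, C3-O7 rises to a double bond, and N2-C3 drops to a single bond.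

What would one expect from these structures alone? The forecaster reasoned that the nitrogen would take up a hydrogen more readily than the carbonyl oxygen of an ordinary ester, and it reasoned that this should reduce the cost of the transfer. The forecaster thought that the bond from a tertiary carbon to oxygen would be weak and inclined to lengthen. Against this, the forecaster argued that the cyano group on C1 would disfavour positive charge there and should cost some energy. The forecaster expected the conjugation of the new double bond with the cyano group to help the product side. On the sequence, the forecaster reasoned that C1-O7 would change before N2-H9, since the nitrogen should become a strong enough base only once electron density flowed in from the breaking bond. The transition state was expected to lie midway between the two ends. The whole event was expected to pass in a single stage, with no intermediate.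

Two conventions are needed for following the path: the level is B3LYP-D3(BJ)/def2-SVP in the gas phase and the energies are given in electronic energy, unless something else is named; a barrier is counted from the minimum at the reactant end of the path, and the bond orders are of Wiberg's kind, in the IAO basis. The place to look near the reactant end is the gap between the nitrogen and the methyl hydrogen, beside the two bonds that are to break: at 2% of the stretch of the path in which the bonds change the electronic energy at B3LYP-D3(BJ)/def2-SVP in the gas phase is 13.7 kcal/mol above the minimum at the reactant end of the path, with N2-H9 at 1.91 Å (bond order 0.05), C9-H9 at 1.10 Å (0.88), C1-O7 at 1.54 Å (0.84). The top of the path comes next, and the transition state lies at 58% of the stretch of the path in which the bonds change. For the climb the calculation finds a barrier in electronic energy above the minimum at the reactant end of the path at B3LYP-D3(BJ)/def2-SVP in the gas phase that comes to 36.9 kcal/mol. A single-point energy on the same geometry yields a barrier in electronic energy above the minimum at the reactant end of the path at ωB97M-V/def2-TZVP//B3LYP-D3(BJ)/def2-SVP in the gas phase that comes to 44.2 kcal/mol. As to the height, the blind forecast of 38.0 kcal/mol for the barrier in electronic energy above the minimum at the reactant end of the path at B3LYP-D3(BJ)/def2-SVP in the gas phase was 1.1 kcal/mol too high, which counts as a hit. On the location of the saddle point, the blind forecast that the transition state would be central holds: judged by how far the bond changes have come, the transition state is central. Beyond the top the thing to look at is where the hydrogen now sits between carbon and nitrogen, and how the two fragments stand across the oxygen: at 74% of the stretch of the path in which the bonds change the electronic energy at B3LYP-D3(BJ)/def2-SVP in the gas phase is 24.8 kcal/mol above the minimum at the reactant end of the path, with N2-H9 at 1.05 Å (bond order 0.76), C9-H9 at 1.68 Å (0.13), C1-O7 at 2.04 Å (0.16). The blind forecast that the path would run in one stage holds: the path runs in one stage. The sequence of the bond changes remains: C1-O7 reaches half of its change at 53% of the stretch of the path in which the bonds change, and N2-H9 reaches half of its change at 61% of that stretch. The blind forecast that C1-O7 would change before N2-H9 along the path has the numbers leaning in its favour: they put C1-O7 ahead, though not by enough on every measure for a firm call.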